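`O=C(OCC#Cc1cnc2c[c:2]([I:6])ccc2n1)c1cccs1.[Cu:4]<-1([N:1]2C(=[O:3])CCC2)<-[NH:5](CC[NH]1C)C`

A: The organic partner is a quinoxaline whose benzene ring carries iodine I6 on carbon C2, while its other ring holds an alkyne that runs through a methylene group to the oxygen of a thiophene carboxylate ester.

B: Let me see the step.

A: `O=C(OCC#Cc1cnc2c[c:2]([I:6])ccc2n1)c1cccs1.[Cu:4]<-1([N:1]2C(=[O:3])CCC2)<-[NH:5](CC[NH]1C)C>>[Cu:4]<-1([N:1]2CCCC2=[O:3])([I:6])(<-[NH:5](C)CC[NH]1C)[c:2]1cc2ncc(nc2cc1)C#CCOC(=O)c1cccs1`

B: The drawing shows an oxidative addition of an aryl halide to a neutral copper complex.

A: What sits on the metal?

B: The ligands on Cu4 at the start include dimethylethylenediamine and a deprotonated pyrrolidinone. The ring nitrogen N1 holds Cu4, and the ring carbonyl carries oxygen O3.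

A: Geometries and energies were produced by a neural network potential, OrbMol v2.

B: Which atoms move?

A: In the drawing Cu4-C2 and Cu4-I6 form, and C2-I6 breaks. At the finish, Cu4 carries the ring nitrogen, the aryl carbon, the iodine and both diamine nitrogens.

B: Do the partners begin apart or as a pair, and does the iodide begin on the metal?

A: At the start the two drawn molecules form a single complex. The aryl halide is not yet bound to Cu4 at the start, and its approach is part of the climb.

B: Which spin state applies?

A: All three points were computed with paired spins, as a singlet.

B: Then walk me through the shapes. What happens to the breaking link?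

A: At the outset C2-I6 is 2.09 Å, at the top 2.37 Å, at the finish 2.90 Å.

B: And the new links on copper?

A: Cu4-C2 is 2.06 Å at the top and 1.91 Å at the finish. Cu4-I6 moves from 2.53 Å at the top to 2.49 Å at the finish. The angle C2-Cu4-I6 passes from 61° at the top to 81° at the finish.

B: What about the lactam ligand?

A: Cu4-N1 goes from 1.99 Å at the top to 1.95 Å at the finish. The angle N1-Cu4-C2 runs from 96° at the top to 87° at the finish.

B: H5 sits on a diamine nitrogen, and O3 is the carbonyl oxygen. How far apart are they?

A: At the outset the distance H5···O3 is 1.9 Å, at the top 1.8 Å, at the finish 1.7 Å.

B: Which level stands behind the energies?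

A: OrbMol v2 aims to copy ωB97M-V/def2-TZVPD; a small network trained at that level on similar steps corrected its electronic energies.

B: Good, on to the climb.

A: Values are gas-phase electronic energy, counted from the first minimum, where nothing else is named.

B: What lies at the top?

A: The path crosses a saddle point 13.0 kcal/mol above the start in electronic energy.

B: A single arrangement and conformer of the partners was followed, and a lower one is not ruled out.

A: And in free energy?

B: We take 12.1 kcal/mol as the free energy of activation at 298 K and one atmosphere (Grimme's treatment of low modes).

A: The thermal terms stem from the uncorrected potential.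

B: Where does the step end?

A: The step ends 9.6 kcal/mol above its start in electronic energy. The free energy of the step at 298 K comes to 8.7 kcal/mol.

B: And what faces the finished complex?

A: It faces a return barrier of 3.4 kcal/mol in electronic energy. At the end of this step one nitrogen of the chelating ligand is held only loosely by copper.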